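`O[CH:9]=[O:4].C=[C:6](C)[NH:8]N`

Look at the ring of four reacting atoms at the saddle point, C6, N8, C9 and O4: that is where the bonds change. Take the reaction as drawn: `O[CH:9]=[O:4].C=[C:6](C)[NH:8]N>>C=[C:6](C)[O:4][CH:9](O)[NH:8]N`. A carbon-nitrogen bond forms, a carbon-oxygen bond forms, a carbon-nitrogen bond breaks and a carbon-oxygen double bond becomes a single bond: this step and the other members of its class, steps that start from two molecules, taken from a public data set and computed anew, share this pattern of bonds. The class takes in which changing bonds share an atom and leaves out all else in a structure; in size the members go up to 10 non-hydrogen atoms. What are the two molecules? On the left stands formic acid: C9 carries one hydrogen, a hydroxyl group and the doubly bonded O4. Its partner is a hydrazine with an alkenyl substituent on one nitrogen. That nitrogen is N8, which carries one hydrogen and C6, and its neighbour is an amino nitrogen. C6 carries a methyl group and a double bond to a methylene end. Which atoms does each partner bring to the ring at the saddle point? Formic acid brings C9 and O4, the hydrazine brings C6 and N8. Which bonds change? N8-C6 breaks and N8-C9 forms. C6-O4 forms and C9-O4 drops to a single bond. What is new in the product? O4 now links C6 and C9 as a bridging oxygen. C9 bears four single bonds, to hydrogen, the hydroxyl group, O4 and N8, and C6 bears O4 in the place of N8. In this class two molecules meet at the saddle point; its barriers here are measured from the separated molecules, at B3LYP-D3(BJ)/def2-SVP, on that level's own geometries and harmonic frequencies, each gas ideal at 1 atm, 298.15 K. Zero-point energy, thermal enthalpy and entropy all change on the way up; the first two changes, and minus the temperature times the third, make the electronic barrier a free energy of activation. The electronic barrier of this step, 57.3 kcal/mol, becomes 70.8 kcal/mol in free energy: the correction amounts to +13.5 kcal/mol. At the saddle point the two partners travel and tumble as one body; the free motion that is lost shows in the entropy term, +13.6 kcal/mol by itself. The class is counted over 120 steps: their median correction is +14.0 kcal/mol, and four in five of them fall between +11.8 kcal/mol and +15.4 kcal/mol; the step told here lies inside that range. With 14.0 kcal/mol added, the electronic barrier met the barrier in free energy within 2.2 kcal/mol in at least four of five counted steps; the same serves for a further step of the class. Here: 71.3 kcal/mol by the sum, 70.8 kcal/mol by the calculation: 0.5 kcal/mol apart, inside the margin.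

How often such an estimate holds was counted on some computed cases of the class; for further cases it may hold less often.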